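The bonds to be made and broken are named by the atom labels in this reaction: `COC(=O)[c:8]1[n:3][n:1][cH:6][n:9][n:10]1.CC(C)(C)[C:2]#[CH:5]>>COC(=O)[C@:8]12[N:3]=[N:1][C@H:6]([N:9]=[N:10]1)[CH:5]=[C:2]2C(C)(C)C`. The step drawn here, read from left to right, is a Diels-Alder reaction of an azine with an alkyne.

The left side has two molecules. The first, `COC(=O)[c:8]1[n:3][n:1][cH:6][n:9][n:10]1`, is a tetrazine, a six-membered ring of four nitrogens and two carbons. In this ring, C8 stands between N3 and N10, and C6 stands between N1 and N9. The two nitrogen-nitrogen links are N3-N1 and N10-N9. Outside the ring, C8 bears a methyl ester group and C6 bears one hydrogen. The second molecule, `[CH:5]#[C:2]C(C)(C)C`, is a terminal alkyne, with a triple bond between C2 and C5. C2 bears a tert-butyl group and C5 bears one hydrogen.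

The right side has one molecule, `COC(=O)[C@:8]12[N:10]=[N:9][C@H:6]([CH:5]=[C:2]1C(C)(C)C)[N:1]=[N:3]2`, a bicyclic adduct that contains every atom of both reactants. Two bonds form, C8-C2 and C6-C5. The new bond C8-C2 joins the ring carbon with the ester group to the alkyne carbon with the tert-butyl group. The new bond C6-C5 joins the ring carbon with the hydrogen to the alkyne carbon with the hydrogen. No bond breaks outright. C8-N3 drops to a single bond, as do C8-N10, N1-C6 and N9-C6. N3-N1 rises to a double bond, and so does N10-N9. C2-C5 is a double bond on the product side. C8 and C6 are the bridgeheads of the product, linked by three bridges of two atoms each: N3-N1, N10-N9 and C2-C5.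

All energies are electronic energies in the gas phase; the two levels differ in how the energy is computed, not in the structures: the geometries are those of B3LYP-D3(BJ)/def2-SVP; reaction energies are differences between the separate, relaxed molecules of the two sides. For this step the calculation gives a reaction energy of -28.6 kcal/mol at B3LYP/def2-SVP and of -40.8 kcal/mol at B3LYP-D3(BJ)/def2-SVP; that is a shift of -12.2 kcal/mol. In this class, with 182 steps counted, shifts run from -11.0 kcal/mol to -6.9 kcal/mol in eight cases of ten, with a median of -8.8 kcal/mol; this step is among those counted and lies under that span. Given a further step of the class, the class's rule gives that step's reaction energy at B3LYP-D3(BJ)/def2-SVP as the one at B3LYP/def2-SVP less 8.8 kcal/mol, usually to within 2.2 kcal/mol (how far that span reaches from its median); it is the shift's spread that the margin measures: how near either level comes to the true value is another matter. For this step the rule yields -28.6 kcal/mol less 8.8 kcal/mol, that is -37.4 kcal/mol; the value computed at B3LYP-D3(BJ)/def2-SVP is -40.8 kcal/mol, 3.4 kcal/mol away, outside the margin; the rule aside, 12.2 kcal/mol separates the value at B3LYP/def2-SVP from the value at B3LYP-D3(BJ)/def2-SVP.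

How often such an estimate holds was counted on some computed cases of the class; for further cases it may hold less often.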